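The reactant `CC/[CH:7]=[CH:2]/[CH2:1][CH2:8]/[CH:4]=[CH:9]/C` is an open-chain diene of nine carbons, and the product as drawn is its isomer `CC[C@H:7]([C@@H:9](C)[CH:4]=[CH2:8])[CH:2]=[CH2:1]`. Read along the chain of the reactant, C7 carries an ethyl group and is doubly bonded to C2. C2 is joined to the methylene carbon C1, C1 to the methylene carbon C8, and C8 to C4, which is doubly bonded to C9, the carbon that carries the methyl group. Both double bonds are drawn trans. The ethyl and methyl groups thus stand at the two outer ends of a stretch of six carbons, and the two methylene groups stand at the middle of that stretch.

In the product the same carbons are connected differently. C7 and C9 are bonded to each other. C7 keeps its ethyl group and its hydrogen and carries a vinyl group made of C2 and C1; C9 keeps its methyl group and its hydrogen and carries a vinyl group made of C4 and C8. C1 and C8 are the terminal carbons of these vinyl groups, and no bond joins them. Each of C7 and C9 bears four different groups in the product, and the drawing fixes the configuration at both.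

Setting the two drawings side by side gives the bond changes of the step. C9-C7 forms. C8-C1 breaks. C4-C8 rises to a double bond, and C1-C2 rises to a double bond. C9-C4 drops to a single bond, and C2-C7 drops to a single bond. Neither structure bears a formal charge. At the saddle point the reacting atoms form a ring of six atoms, running C7, C2, C1, C8, C4, C9 and back to C7, and its shape is a chair.

No structure was relaxed in a solvent: each number there rests on single points at the gas-phase geometries and is set against the gas phase; energies are electronic, at B3LYP-D3(BJ)/def2-SVP, the barrier counted from the minimum at the reactant end of the path; 0.5 kcal/mol or less counts as about the same. The calculation finds a barrier of 34.9 kcal/mol in the gas phase. With the conductor-like model, acetonitrile raises the barrier by 0.3 kcal/mol; toluene raises it by 0.2 kcal/mol: both count as about the same as in the gas phase. With SMD, acetonitrile raises the barrier by 1.3 kcal/mol; toluene raises it by 1.3 kcal/mol. Between the conductor-like model and SMD the barrier differs most for toluene: by 1.1 kcal/mol, SMD's being the higher. Charges are IAO charges. The labelled atoms are the chain carbons C7, C2, C1, C8, C4 and C9 as drawn, and at them C9-C7 forms, C8-C1 breaks, C4-C8 rises to a double bond, C1-C2 rises to a double bond, C9-C4 drops to a single bond and C2-C7 drops to a single bond. At the transition state the labelled atoms bear about as much charge, signs aside, as at the reactant end of the path: within 0.10 e. Of every 100 of the 8,461 steps computed alike whose labelled atoms bear about as much charge, signs aside, at the transition state, within 0.10 e, acetonitrile in the conductor-like model lowers the barrier in 54, leaves it about the same in 33 and raises it in 13: this step is one of the 33 with about the same barrier; in SMD acetonitrile raises this step's barrier.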